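Which bonds change in this reaction, in what sequence, and how high is the barrier?

That is a good question to take slowly, one structure at a time. Let us begin at the reactant end of the path, with every bond still as drawn on the left of this scheme: `C[C:1]1=[N+:7]([O-:8])CCC1.C[N:2]=[CH2:5]>>C[C@:1]12CCC[N:7]1[O:8][N:2](C)[CH2:5]2`. Take the left side one molecule at a time. The first, `C[C:1]1=[N+:7]([O-:8])CCC1`, is a five-membered ring. C1 carries a methyl group and is double-bonded to N7. N7 carries a formal positive charge, and O8, bonded to N7 alone, carries a formal negative charge. The other three ring atoms are methylene carbons. The second molecule, `C[N:2]=[CH2:5]`, is an open chain: N2 carries a methyl group and is double-bonded to C5, a methylene end. Nothing on the left side joins C1 to C5 or O8 to N2.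

Now read the right side, `C[C@:1]12CCC[N:7]1[O:8][N:2](C)[CH2:5]2`. The product has two five-membered rings that share one bond. Going by the labels, two bonds form, C1-C5 and O8-N2. C1-N7 drops to a single bond. C5-N2 drops to a single bond. Walking round the new ring, the atoms run C1, C5, N2, O8, N7. N7 and O8 now carry no formal charge.

As drawn, from left to right, this step is a 1,3-dipolar cycloaddition of a nitrone to an imine. This way round is computed here as a rival to the other one; whether partners of these two kinds take it in an experiment is not said here.

Two conventions hold for everything that comes now. The level is B3LYP-D3(BJ)/def2-SVP in the gas phase and the energies are given in electronic energy, unless something else is named; a barrier is counted from the complex of the two partners. The path computed for this step runs through the endo saddle point, though the exo one is lower in energy. By bond order is meant the Wiberg bond order in the IAO basis, by charge the IAO charge.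

Keep your eye on two pairs of atoms, C1 with C5 and O8 with N2. 2% into the stretch of the path in which the bonds change, the electronic energy at B3LYP-D3(BJ)/def2-SVP in the gas phase stands at 11.5 kcal/mol above the complex of the two partners; C1-C5 is 2.55 Å long (bond order 0.06), O8-N2 is 2.60 Å long (0.04).

Where does the transition state lie? The transition state comes at 55% of the stretch of the path in which the bonds change. The two forming bonds have made 51% of their change in bond order at the transition state, on average: by that measure (under 40% early, over 60% late) it is central; where it lies on the way, in per cent of the stretch, is another measure.

How high does it stand? In the calculation the climb comes out as a barrier of 30.9 kcal/mol in electronic energy above the complex of the two partners at B3LYP-D3(BJ)/def2-SVP in the gas phase. Beside that stands a barrier of 33.9 kcal/mol in electronic energy above the complex of the two partners at ωB97M-V/def2-TZVP//B3LYP-D3(BJ)/def2-SVP in the gas phase.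

Do the two new bonds change together, or one after the other? Along the path O8-N2 lags behind C1-C5. C1-C5 is half changed at 48% of the stretch of the path in which the bonds change, and O8-N2 is half changed at 64% of that stretch. The path runs in one stage.

The next place to look lies on the product side of the transition state, with the same pairs, C1 with C5 and O8 with N2. 76% into the stretch of the path in which the bonds change, the electronic energy at B3LYP-D3(BJ)/def2-SVP in the gas phase stands at 27.3 kcal/mol above the complex of the two partners; C1-C5 is 1.65 Å long (bond order 0.84), O8-N2 is 1.95 Å long (0.56). At 76% of that stretch the path is not yet at its end: the energy there lies 8.7 kcal/mol above the minimum at the product end of the path. The calculation finds a reaction energy of 18.6 kcal/mol in electronic energy between the minima at the two ends of the path at B3LYP-D3(BJ)/def2-SVP in the gas phase.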